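How do I read the step `CC(C)(C)[SiH2:4][CH2:8]/[CH:7]=[CH:2]/C>>CC(C)(C)[SiH2:4][C@@H:2](C)[CH:7]=[CH2:8]`, and what do two kinds of calculation say of its barrier?

Start with the bonds: Si4-C2 has to be made and Si4-C8 has to be broken. The step drawn here, read from left to right, is a 1,3-silyl shift of an allylsilane.

Now take the reactant along its chain. The silicon atom Si4 carries two hydrogens and a tert-butyl group, and its fourth bond goes to C8, a methylene carbon. C8 is joined by a single bond to C7, and C7 is joined by a double bond to C2. The alkene carbons C7 and C2 carry one hydrogen each, and C2 also carries a methyl group. The double bond is drawn trans, with C8 and that methyl group on opposite sides. The three carbons C8, C7 and C2 therefore form an allyl unit, with silicon on one end and the methyl group on the other.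

The step is drawn with one molecule on each side, and the two are isomers. The tert-butyl group and the two hydrogens stay on Si4, while its bond to carbon passes from one end of the allyl unit to the other. Along the chain, C8-C7 rises to a double bond and C7-C2 drops to a single bond.

In the product, C7 and C8 form a terminal vinyl group, with two hydrogens on C8. C2 now bears Si4, the methyl group, one hydrogen and C7, which makes it a stereocentre, drawn as a single configuration.

Geometries from B3LYP-D3(BJ)/def2-SVP; on them electronic energies in the gas phase, barriers from the reactant at its lowest located minimum. At B3LYP-D3(BJ)/def2-SVP this step's barrier is 49.7 kcal/mol, at B3LYP-D3(BJ)/def2-TZVP 48.3 kcal/mol: a move by -1.4 kcal/mol. The class's own record, 34 steps computed alike: a median move of -1.3 kcal/mol, eight of ten from -1.6 kcal/mol to -1.1 kcal/mol: this step lies inside that span. The barrier at B3LYP-D3(BJ)/def2-SVP with the class's median added came within 0.3 kcal/mol of the barrier at B3LYP-D3(BJ)/def2-TZVP in eight of ten or more of these steps: allow for as much on a next step of the class. Tried on this step: 48.4 kcal/mol expected, 48.3 kcal/mol found at B3LYP-D3(BJ)/def2-TZVP: off by 0.1 kcal/mol, inside the allowance.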